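The bonds to be made and broken carry atom labels in the reaction as drawn: `CC(=O)/[CH:8]=[N+:2](/C)[O-:1].O=C(C(F)(F)F)[CH:3]=[CH2:9]>>CC(=O)[C@@H:8]1[N:2](C)[O:1][CH2:9][C@@H:3]1C(=O)C(F)(F)F`. As drawn, from left to right, this step is a 1,3-dipolar cycloaddition of a nitrone to an alkene. Two bonds form, C8-C3 and O1-C9, and each joins an atom of one molecule to an atom of the other. C8-N2 drops to a single bond. C3-C9 drops to a single bond. The drawing has no bond that breaks outright: each pair of atoms bonded on the left remains bonded on the right. The molecule on the left of the drawing is the nitrone, a chain of three heavy atoms, O1, N2 and C8. O1 is bonded to N2 alone and carries the negative formal charge. N2 carries the positive formal charge, a methyl group and the double bond to C8. C8 bears one hydrogen and an acetyl group, attached through its carbonyl carbon. The second molecule is the alkene, and its two ends differ: C9 is a methylene end with two hydrogens, while C3 bears one hydrogen and a trifluoroacetyl group, whose carbonyl carbon is bonded to C3 and to a trifluoromethyl group. The product is one neutral molecule built on a saturated five-membered ring, which runs from O1 through N2, C8, C3 and C9 and closes back on O1. In that ring, N2 is a neutral nitrogen with three single bonds, C9 is a methylene group bonded to O1, and the neighbours C8 and C3 are both drawn as stereocentres. All energies are electronic energies in the gas phase; the two levels differ in how the energy is computed, not in the structures: the geometries are those of B3LYP-D3(BJ)/def2-SVP; a reaction energy is the difference between the separate, relaxed molecules of the two sides. From B3LYP/def2-SVP to B3LYP-D3(BJ)/def2-SVP this step's reaction energy goes from -19.2 kcal/mol to -28.1 kcal/mol: a shift of -8.9 kcal/mol. Within the class, over 482 counted steps, the shift has a median of -7.4 kcal/mol, eight of ten from -9.0 kcal/mol to -6.1 kcal/mol; among those counted, this step lies inside that span. With a further step of this class in hand, the reaction energy at B3LYP-D3(BJ)/def2-SVP is estimated as the one at B3LYP/def2-SVP less 7.4 kcal/mol, with a margin of 1.6 kcal/mol (how far that span reaches from its median); that margin is on the change of level alone. For this step the rule yields -19.2 kcal/mol less 7.4 kcal/mol, that is -26.6 kcal/mol; the value computed at B3LYP-D3(BJ)/def2-SVP is -28.1 kcal/mol; the two values lie 1.5 kcal/mol apart, inside the margin.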